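Notes on one ring closure with two possible pairings.

Start with what is drawn. `[CH:7]#[N+:8][CH2-:1]` is a chain of three heavy atoms: C7 carries one hydrogen and is triple-bonded to N8, N8 has the formal plus charge, and C1 at the other end is a methylene end with the formal minus charge. `O=[N+]([O-])/[CH:2]=[CH:9]/C1CC1` has a double bond between C2 and C9. The nitro group sits on C2 and the cyclopropyl group sits on C9, so each alkene carbon carries one substituent and one hydrogen.

Both ends of the chain have to bond to the alkene. Which end meets which carbon? There are two ways to pair them, and either way the drawn product holds a five-membered ring with one nitrogen in it.

Path 2 is `[CH:7]#[N+:8][CH2-:1].O=[N+]([O-])/[CH:2]=[CH:9]/C1CC1>>O=[N+]([O-])[C@H:2]1[CH2:1][N:8]=[CH:7][C@@H:9]1C1CC1`. The new bonds are C7-C9 and C1-C2. The methylene carbon ends up next to the nitro-bearing carbon, and C7 next to the cyclopropyl-bearing carbon. Path 1 is `[CH:7]#[N+:8][CH2-:1].O=[N+]([O-])/[CH:2]=[CH:9]/C1CC1>>O=[N+]([O-])[C@@H:2]1[CH:7]=[N:8][CH2:1][C@H:9]1C1CC1`. Here the new bonds are C7-C2 and C1-C9. C7 ends up bonded to the nitro-bearing carbon, and the methylene carbon to the cyclopropyl-bearing carbon. On both paths C2-C9 drops to a single bond and C7-N8 drops to a double bond.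

From the structures alone the forecaster reasoned that C1 would be the nucleophilic end of the dipole and C7 the electrophilic end, which is probably mistaken, as the nucleophilic end of a simple nitrile ylide is usually the nitrile carbon, here C7. The forecaster argued that the nitro group would pull electron density from C2 and leave C9 as the electrophilic carbon. From its reading of the dipole, it reasoned that C1 joining C9 with C7 closing onto C2 would be the natural match. On the same reading, the forecaster thought that path 2 would pair the ends in a mismatch of charge. The forecaster judged that electronics would decide between the paths. The forecaster expected that path 1 would have the lower barrier and guessed a size for the gap.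

Unless something else is named, an energy here is an electronic energy at ωB97M-V/def2-TZVP on geometries from B3LYP-D3(BJ)/def2-SVP in the gas phase, and a barrier is counted from the separated molecules. The blind forecast that path 1 would have the lower barrier does not hold: the barrier in electronic energy above the separated molecules at ωB97M-V/def2-TZVP//B3LYP-D3(BJ)/def2-SVP in the gas phase on path 1, 3.4 kcal/mol, is higher than that on path 2, 1.2 kcal/mol. Then the gap. The blind forecast of 5.0 kcal/mol for the gap by which path 1 would lie below the other, both barriers taken in electronic energy above the separated molecules at ωB97M-V/def2-TZVP//B3LYP-D3(BJ)/def2-SVP in the gas phase, came out 7.2 kcal/mol too large.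

Back to geometry, path by path. Follow path 2 to its transition state: the optimised structure has C7-C9 at 2.25 Å and C1-C2 at 2.70 Å at the transition state of path 2. The same question for path 1, where the calculation has C7-C2 at 2.46 Å and C1-C9 at 2.36 Å at the transition state of path 1.

Side by side, the barrier in electronic energy above the separated molecules at ωB97M-V/def2-TZVP//B3LYP-D3(BJ)/def2-SVP in the gas phase of path 1 lies 2.2 kcal/mol above that of path 2. Path 2 is favoured over path 1, of the paths computed.

Next, what differs between the two saddle points. The bond orders are of Wiberg's kind, in the IAO basis, at B3LYP-D3(BJ)/def2-SVP. For the share of the change already made, the mean share of their change in bond order that the two forming bonds have made at the transition state of path 2, 23%, and that at the transition state of path 1, 24%, are about the same. The transition state is early in both paths. Then the balance between the two forming bonds: the synchronicity at the transition state of path 1, 0.83, is larger than that at the transition state of path 2, 0.67.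

Now the products. The reaction energy in electronic energy between the separate, relaxed molecules of the two sides at ωB97M-V/def2-TZVP//B3LYP-D3(BJ)/def2-SVP in the gas phase on path 1, -73.6 kcal/mol, is higher than that on path 2, -75.0 kcal/mol.

One more pair of barriers to note for later. The barrier in electronic energy above the separated molecules at B3LYP-D3(BJ)/def2-SVP in the gas phase on path 1, 0.8 kcal/mol, is higher than that on path 2, -1.4 kcal/mol.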